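`C[C@H](CC#N)[CH:4]=[O+:6][BH3-:8]`

H8-C4 has to form and B8-H8 has to break, and for now the drawing is the only thing to trust: `C[C@H](CC#N)[CH:4]=[O+:6][BH3-:8]>>C[C@H](CC#N)[CH2:4][O:6][BH2:8]`. The step drawn here, read from left to right, is a hydride shift from boron to carbon in the Lewis adduct of a borane and a carbonyl compound.

Read it slowly. On the left, C4 is doubly bonded to O6, O6 carries a formal plus charge, and B8 a formal minus charge. B8 holds H8 and two other hydrogens, and it is bonded to O6. C4 holds one hydrogen of its own and is joined to a stereocentre that bears a methyl group and a methylene group with the cyano group on it. On the right, C4 holds the former H8 beside its own hydrogen, C4-O6 drops to a single bond, both formal charges are gone, and B8 keeps its two other hydrogens and its bond to O6. The stereocentre and the cyano group are drawn alike on both sides. H8 is the one atom that changes partners.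

A drawing of two ends shows two ends; the way between them belongs to the calculation. Its terms are plain: energies are given in electronic energy at B3LYP-D3(BJ)/def2-SVP in the gas phase, unless something else is named, and a barrier is counted from the minimum at the reactant end of the path, and the bond orders are of Wiberg's kind, in the IAO basis.

Where, then, does the transition state lie on the way? The transition state comes at 0% of the stretch of the path in which the bonds change. And how far have the bond changes come there? Judged by how far the bond changes have come at the transition state, 5% on average (under 40% early, over 60% late), the transition state is early; the per cent of the stretch says where it lies on the way, which is another measure. How high does it stand above the structure on the left? The calculation gives a barrier in electronic energy above the minimum at the reactant end of the path at B3LYP-D3(BJ)/def2-SVP in the gas phase that comes to 14.1 kcal/mol, and right beside it stands a barrier in electronic energy above the minimum at the reactant end of the path at ωB97M-V/def2-TZVP//B3LYP-D3(BJ)/def2-SVP in the gas phase that comes to 12.5 kcal/mol. Along the path the bonds change in one stage.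

Now the atoms themselves. What are the distances from H8 to C4 and to B8 at the first point worth checking? At 2% of the stretch of the path in which the bonds change the electronic energy at B3LYP-D3(BJ)/def2-SVP in the gas phase is 14.1 kcal/mol above the minimum at the reactant end of the path, with H8-C4 at 2.10 Å (bond order 0.06), B8-H8 at 1.24 Å (0.88). And what do H8-C4 and B8-H8 show further along? At 77% of that stretch the energy is -12.2 kcal/mol, with H8-C4 at 1.13 Å (bond order 0.81), B8-H8 at 1.78 Å (0.10). At 77% of that stretch the path is not yet at its end: the energy there lies 27.2 kcal/mol above the minimum at the product end of the path. For the whole step comes a reaction energy in electronic energy between the minima at the two ends of the path at B3LYP-D3(BJ)/def2-SVP in the gas phase that comes to -39.4 kcal/mol.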